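The bonds to be made and broken in `C1CC1[C@@H:2]1[CH:3]=[CH:8][CH:7]=[CH:5]1>>C1CC1[C:2]1=[CH:3][CH:8]=[CH:7][CH2:5]1` are these: H2-C5 forms and H2-C2 breaks. The reactant `[CH:8]1=[CH:3][CH:2](C2CC2)[CH:5]=[CH:7]1` is a cyclopentadiene ring with a cyclopropyl group on C2. C2 is the one saturated carbon of the five-membered ring, and it carries H2 as well as the cyclopropyl group. Its two ring neighbours are C3 and C5. The other four ring atoms, C3, C8, C7 and C5, each carry one hydrogen and make up the diene: C3 is doubly bonded to C8, C7 is doubly bonded to C5, and C8 and C7 are joined by a single bond. H2 stays within the molecule: it leaves C2 and ends on the adjacent ring atom C5. The two ring double bonds shift with it. In the same step C2-C3 rises to a double bond and C8-C7 rises to a double bond, and C3-C8 drops to a single bond and C7-C5 drops to a single bond. The product `[CH:8]1=[CH:7][CH2:5][C:2](C2CC2)=[CH:3]1` is again a cyclopentadiene ring, with the same five ring atoms and the cyclopropyl group still on C2. Now C5 is the saturated carbon, a methylene carbon bearing the former H2 and the hydrogen it had from the start. C2 has lost its hydrogen and is a doubly bonded ring carbon joined to the cyclopropyl group. The diene runs through C3, C8, C7 and C5 on the reactant side and through C2, C3, C8 and C7 on the product side, and the two structures are isomers. The three-membered ring of the cyclopropyl group keeps all its bonds, and the bond joining that group to C2 stays in place as well. What does it cost to carry H2 from C2 to C5?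

Each number in a solvent rests on single points at the gas-phase geometries, in electronic energy at B3LYP-D3(BJ)/def2-SVP, and is set against the gas phase; the barrier is counted from the minimum at the reactant end of the path; up to 0.5 kcal/mol counts as about the same. The calculation finds a barrier of 23.6 kcal/mol in the gas phase. The conductor-like model lowers the barrier by 1.0 kcal/mol in acetonitrile and lowers it by 0.6 kcal/mol in toluene. SMD lowers the barrier by 1.7 kcal/mol in acetonitrile and lowers it by 1.0 kcal/mol in toluene. Between the conductor-like model and SMD the barrier differs most for acetonitrile: by 0.7 kcal/mol, SMD's being the lower. Charges are IAO charges. As drawn, the named atoms are the five ring carbons C2, C3, C8, C7 and C5 and the hydrogen H2, and at them H2-C5 forms, H2-C2 breaks, C2-C3 rises to a double bond, C8-C7 rises to a double bond, C3-C8 drops to a single bond and C7-C5 drops to a single bond. At the transition state the named atoms bear 0.22 e more charge, signs aside, than at the reactant end of the path. Of every 100 steps computed alike whose named atoms bear over 0.10 e more charge, signs aside, at the transition state, acetonitrile in the conductor-like model lowers the barrier in 64, leaves it about the same in 20 and raises it in 16: this step is one of the 64 with the lower barrier; in SMD acetonitrile lowers this step's barrier.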